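What can be read off the drawings before any energy is asked for? In `COC(=O)[N-:3][N+:7](C)=[CH2:5]` the methylene carbon C5 is doubly bonded to the cationic N7, which bears a methyl group, and N7 is joined to the anionic N3, which carries the methyl ester group. In `N#CC[CH:4]=[CH2:6]` the terminal C6 is doubly bonded to C4, and a methylene unit separates C4 from the cyano group. C5-C6 forms and N3-C4 forms, so a ring closes in `COC(=O)[N:3]1[N:7](C)[CH2:5][CH2:6][C@@H:4]1CC#N`. The drawn product ring has five members, with the cyanomethyl group on the carbon next to the ester-bearing nitrogen.

How high is the climb? The forecaster reasoned that the ester carbonyl stabilises the anionic end of the dipole. It thought that the cyano group, kept apart by a methylene unit, would leave the alkene without help. For the reaction energy the forecaster argued that trading pi bonds for two sigma bonds should release much energy, tempered by the conjugation that it expected the dipole to give up.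

A number needs a convention: barriers are counted from the separated molecules; unless something else is named they are given in electronic energy, in the gas phase, at ωB97M-V/def2-TZVP//B3LYP-D3(BJ)/def2-SVP. For this endo saddle point the calculation gives a barrier in electronic energy above the separated molecules at ωB97M-V/def2-TZVP//B3LYP-D3(BJ)/def2-SVP in the gas phase that comes to 5.1 kcal/mol. On the height, the blind forecast of 18.0 kcal/mol for the barrier in electronic energy above the separated molecules at ωB97M-V/def2-TZVP//B3LYP-D3(BJ)/def2-SVP in the gas phase came out 12.9 kcal/mol too high. The blind forecast of -38.0 kcal/mol for the reaction energy in electronic energy between the separate, relaxed molecules of the two sides at ωB97M-V/def2-TZVP//B3LYP-D3(BJ)/def2-SVP in the gas phase came out 18.6 kcal/mol too high.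

Which kind of energy is meant? With vibrations counted, going from electronic energy to electronic energy with zero-point energy at B3LYP-D3(BJ)/def2-SVP in the gas phase raises the barrier, counted from the separated molecules, by 1.7 kcal/mol. Next comes a barrier in enthalpy above the separated molecules at ωB97M-V/def2-TZVP//B3LYP-D3(BJ)/def2-SVP in the gas phase that comes to 6.2 kcal/mol. The free energy of activation is the free energy of the saddle point minus that of the reactants, thermal and entropic terms included at a chosen temperature and standard state. Here the saddle point has a barrier in free energy (harmonic, 1 atm) above the separated molecules at ωB97M-V/def2-TZVP//B3LYP-D3(BJ)/def2-SVP in the gas phase that comes to 20.4 kcal/mol. Treating the low modes differently yields a barrier in free energy (low modes after Grimme, 1 atm) above the separated molecules at ωB97M-V/def2-TZVP//B3LYP-D3(BJ)/def2-SVP in the gas phase that comes to 20.7 kcal/mol. Changing the standard state leaves a barrier in free energy (harmonic, 1 M) above the separated molecules at ωB97M-V/def2-TZVP//B3LYP-D3(BJ)/def2-SVP in the gas phase that comes to 18.5 kcal/mol.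

What do other levels say on the same geometries? Side by side, the barrier in electronic energy above the separated molecules in the gas phase, always with the saddle point and the minima on both sides as optimised at B3LYP-D3(BJ)/def2-SVP, comes to -2.0 kcal/mol at B3LYP-D3(BJ)/def2-SVP, 3.6 kcal/mol at B3LYP-D3(BJ)/def2-TZVP, 3.8 kcal/mol at M06-2X/6-311+G(d,p), 0.7 kcal/mol at ωB97X-D/def2-SVP and 5.1 kcal/mol at ωB97M-V/def2-TZVP. Against the geometry's own level, going from B3LYP-D3(BJ)/def2-SVP to B3LYP-D3(BJ)/def2-TZVP//B3LYP-D3(BJ)/def2-SVP, in electronic energy in the gas phase, raises the barrier, counted from the separated molecules, by 5.5 kcal/mol. Likewise, going from B3LYP-D3(BJ)/def2-SVP to M06-2X/6-311+G(d,p)//B3LYP-D3(BJ)/def2-SVP, in electronic energy in the gas phase, raises the barrier, counted from the separated molecules, by 5.8 kcal/mol. Finally, going from B3LYP-D3(BJ)/def2-SVP to ωB97X-D/def2-SVP//B3LYP-D3(BJ)/def2-SVP, in electronic energy in the gas phase, raises the barrier, counted from the separated molecules, by 2.6 kcal/mol.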